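The ethyl member: `CC(C)/[CH:4]=[S+:2]/[O-:8].CC/[CH:9]=[CH:3]\C>>CC[C@H:9]1[O:8][S:2][C@H:4](C(C)C)[C@H:3]1C`. The trifluoromethyl member: `CC(C)/[CH:4]=[S+:2]/[O-:8].C/[CH:3]=[CH:9]\C(F)(F)F>>CC(C)[C@H:4]1[S:2][O:8][C@H:9](C(F)(F)F)[C@@H:3]1C`.

Each of the two reactions drawn here, read from left to right, is a 1,3-dipolar cycloaddition of a sulfine (a thiocarbonyl oxide) to an alkene.

Same in both: the sulfine. Its C4 carries an isopropyl group and one hydrogen and is double-bonded to S2, and S2 carries O8, with the formal plus charge on S2 and the formal minus charge on O8. C4, S2 and O8 are the three atoms of the dipole. The partner in each case is an open-chain alkene with the double bond C3-C9, one hydrogen on each of those two carbons, and a methyl group on C3. Two bonds form, the same two in both reactions: C4-C3 joins the carbon end of the dipole to the methyl-bearing alkene carbon, and O8-C9 joins the oxygen end to the other alkene carbon. C4-S2 drops to a single bond, and C3-C9 drops to a single bond; no bond is drawn as breaking outright. The changed group is the one on C9: ethyl in the ethyl member, trifluoromethyl in the trifluoromethyl member. It sits directly on an atom that takes a new bond. Each product is a saturated five-membered ring of C9, O8, S2, C4 and C3, with no formal charges; C3 keeps its methyl group, C4 its isopropyl group, and C9 the changed group.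

Each structure is the one optimised at B3LYP-D3(BJ)/def2-SVP, whatever the level of its energy; no lower barrier is named where the two lie within 1.0 kcal/mol; a barrier means, for both members, the height above the separated molecules; all barriers here are electronic energies in the gas phase.

At M06-2X/def2-TZVP, the ethyl member has a barrier of 18.5 kcal/mol and the trifluoromethyl member one of 21.5 kcal/mol; the gap is 3.0 kcal/mol, and the lower barrier is the ethyl member's.

For the ethyl member the barrier at ωB97M-V/def2-TZVP is 18.7 kcal/mol, for the trifluoromethyl member it is 21.8 kcal/mol; the gap is 3.1 kcal/mol, and the lower barrier is the ethyl member's.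

Between M06-2X/def2-TZVP and ωB97M-V/def2-TZVP the two barriers move by +0.2 kcal/mol (the ethyl member) and +0.3 kcal/mol (the trifluoromethyl member): the gap (the trifluoromethyl member's barrier less the ethyl member's) goes from +3.0 kcal/mol to +3.1 kcal/mol and so moves by 0.1 kcal/mol.

For the 481 pairs counted in this class, which 378 reactions make up, a barrier's move has a median size of 0.3 kcal/mol, a gap's move one of 0.2 kcal/mol, and eight of ten gaps move by no more than 0.4 kcal/mol; the order that is called at M06-2X/def2-TZVP, in 337 pairs, stands at ωB97M-V/def2-TZVP in 320, is turned round in none and is too close to call in 17; this pair is among those counted.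

Should a further pair of this class come up, what the gap is at M06-2X/def2-TZVP serves as the estimate at ωB97M-V/def2-TZVP, and eight of ten stay within 0.4 kcal/mol of that; a barrier by itself moves by 0.3 kcal/mol in the median, more than a gap (0.2 kcal/mol) but less than twice as far; the 0.4 kcal/mol comes from the spread of the gaps' moves and says nothing of the error of either level.

The gap of this pair moves by 0.1 kcal/mol, which lies within the 0.4 kcal/mol that covers eight cases of ten; the pair's order holds: the ethyl member has the lower barrier at M06-2X/def2-TZVP and at ωB97M-V/def2-TZVP.

How often such an estimate holds was counted on some computed cases of the class; for further cases it may hold less often.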